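The 1,3-dioxolan-2-yl member: `C[C@@H:3](C1OCCO1)[C:6](=O)[CH:9]=[N+:4]=[N-:5]>>C[C@@H:3](C1OCCO1)[CH:9]=[C:6]=O.[N:4]#[N:5]`. The acetoxy member: `CC(=O)O[C@@H:3](C)[C:6](=O)[CH:9]=[N+:4]=[N-:5]>>CC(=O)O[C@@H:3](C)[CH:9]=[C:6]=O.[N:4]#[N:5]`. Read from left to right, both reactions drawn here are of one class: each is a Wolff rearrangement.

The single change between the two structures lies on C3: the 1,3-dioxolan-2-yl member carries there a 1,3-dioxolan-2-yl group, bound through the ring carbon that stands between the two oxygens, and the acetoxy member carries an acetoxy group, bound through its ester oxygen. The dioxolane ring has five atoms, two of them oxygen. Everything else in the two reactants is the same. C3 also bears a methyl group and a hydrogen, and it is joined to the carbonyl carbon C6. Each reactant is a diazo ketone: C6 is bonded on its other side to C9, which holds one hydrogen and the diazo unit, with a formal positive charge on N4 and a formal negative charge on the terminal N5. In both reactions C3-C9 forms, C3-C6 breaks and C9-N4 breaks. C6-C9 rises to a double bond and N4-N5 to a triple bond. The varied group stands directly on C3, an atom that gains one bond and loses another, and it stays attached there. The products are dinitrogen, from N4 and N5, and a ketene, in which C9 bears C3 and its hydrogen and C6 keeps its oxygen.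

The numbers compared are electronic energies in the gas phase; the geometries come from B3LYP-D3(BJ)/def2-SVP for both levels; two barriers that lie 1.0 kcal/mol or less apart count as too close to call; either member's barrier starts from the reactant at its lowest located minimum. At B3LYP-D3(BJ)/def2-SVP the calculation gives 43.2 kcal/mol for the 1,3-dioxolan-2-yl member and 49.4 kcal/mol for the acetoxy member: the 1,3-dioxolan-2-yl member has the lower barrier, by 6.2 kcal/mol. The 1,3-dioxolan-2-yl member's barrier stands at 36.8 kcal/mol and the acetoxy member's at 43.2 kcal/mol at B3LYP-D3(BJ)/def2-TZVP; between the two lies a gap of 6.4 kcal/mol, the 1,3-dioxolan-2-yl member being the lower. Set against B3LYP-D3(BJ)/def2-SVP, B3LYP-D3(BJ)/def2-TZVP moves the 1,3-dioxolan-2-yl member's barrier by -6.4 kcal/mol and the acetoxy member's by -6.2 kcal/mol; the gap between the two, counted as the acetoxy member's barrier less the 1,3-dioxolan-2-yl member's, changes from +6.2 kcal/mol to +6.4 kcal/mol, by 0.2 kcal/mol. Among 135 counted pairs that 108 reactions of the class form, barriers move by 5.9 kcal/mol in the median, gaps by 0.6 kcal/mol, each taken without its sign; in eight of ten pairs the gap moves by 1.1 kcal/mol at most; counted over the 64 pairs whose gap is called at B3LYP-D3(BJ)/def2-SVP: the same order at B3LYP-D3(BJ)/def2-TZVP in 52, the other order in none, too close to call in 12; the count takes in this pair too. If a further pair of this class is in question, what the gap is at B3LYP-D3(BJ)/def2-SVP serves as the estimate at B3LYP-D3(BJ)/def2-TZVP, and eight of ten stay within 1.1 kcal/mol of that; against a gap's 0.6 kcal/mol, a barrier's own median move is 5.9 kcal/mol: twice as much or more; none of these numbers says how accurate either level is. This pair's gap moves by 0.2 kcal/mol, within the allowance of 1.1 kcal/mol; the 1,3-dioxolan-2-yl member has the lower barrier at B3LYP-D3(BJ)/def2-SVP and at B3LYP-D3(BJ)/def2-TZVP alike: the order holds.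

How often such an estimate holds was counted on some computed cases of the class; for further cases it may hold less often.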